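In `COCC[C:6](=[O:5])[CH2:9][Si:7](C)(C)C>>COCC[C:6]([O:5][Si:7](C)(C)C)=[CH2:9]` the bond to be made is Si7-O5 and the bond to be broken is Si7-C9. The step drawn here, read from left to right, is a 1,3-shift of a silyl group from carbon to oxygen.

What is the reactant? It is `COCC[C:6](=[O:5])[CH2:9][Si:7](C)(C)C`, a neutral open-chain ketone with no ring anywhere. Its carbonyl carbon C6 carries O5 by a double bond and has two carbon neighbours. One neighbour is the methylene carbon C9. The other is the end of a two-carbon chain that ends in a methoxy group.

What sits on the reacting atoms? C9 bears two hydrogens and Si7. Si7 bears three methyl groups, and C9 is its fourth substituent. O5 is bonded to C6 alone. The methoxy oxygen stands two methylene groups away from C6 and carries no label, and none of its bonds changes.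

Which other bonds change? Four atoms carry every change: Si7, O5, C6 and C9. C9-C6, a single bond in the reactant, rises to a double bond. C6-O5 drops to a single bond. The three methyl groups stay on Si7, the two hydrogens stay on C9, and the methoxy chain stays on C6.

What is new in the product? It is `[CH2:9]=[C:6](CCOC)[O:5][Si:7](C)(C)C`, again neutral and open-chain. Si7 now stands on O5, which links it to C6, and C9 is a terminal methylene group with a double bond to C6.

The geometries come from B3LYP-D3(BJ)/def2-SVP; the barriers, electronic energies in the gas phase, count from the reactant at its lowest located minimum. From B3LYP/def2-SVP to B3LYP-D3(BJ)/def2-SVP this step's barrier goes from 38.7 kcal/mol to 39.5 kcal/mol: by +0.8 kcal/mol. The 118 steps of its class computed alike show +1.0 kcal/mol in the median for that change, eight of ten between -0.1 kcal/mol and +1.7 kcal/mol: this step lies inside that span. For a next step of this class computed alike: add the class's median to the barrier at B3LYP/def2-SVP and allow for 1.1 kcal/mol: in eight of ten or more of these steps the sum lay that near the barrier at B3LYP-D3(BJ)/def2-SVP. For this step the sum is 39.7 kcal/mol and the barrier at B3LYP-D3(BJ)/def2-SVP 39.5 kcal/mol: 0.2 kcal/mol apart, within the allowance; taken as it is, the barrier at B3LYP/def2-SVP misses that at B3LYP-D3(BJ)/def2-SVP by 0.8 kcal/mol; this step is itself among the 118 steps counted.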